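`C[C:9]1=[CH:4][C@@H:3](Cl)[O:5]1`

The bonds on our board this morning are O5-C3, O5-C9, C4-C3 and C9-C4, all of them in this step: `C[C:9]1=[CH:4][C@@H:3](Cl)[O:5]1>>C[C:9](/[CH:4]=[CH:3]\Cl)=[O:5]`.

Reading the drawing from left to right, O5-C3 breaks. O5-C9 rises to a double bond, C4-C3 rises to a double bond, and C9-C4 drops to a single bond. On the left we have a four-membered ring of O5, C3, C4 and C9, with the chlorine on C3 and the methyl group on C9. On the right the ring is gone, and we have an open chain that runs from the methyl group through C9, which now carries O5, to C4 and on to C3, which keeps the chlorine.

As drawn, from left to right, this step is a four-electron ring opening of a 2H-oxete.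

Our questions are plain ones. How high does the saddle point stand above the ring? How much energy lies between the ring and the open chain? And how far do those numbers differ from level to level?

The saddle point and the minima on both sides are optimised at B3LYP-D3(BJ)/def2-SVP, and each other level we take up is a single point on those structures. We start at the geometry's own level.

For the rest of our discussion, what follows is electronic energy at B3LYP-D3(BJ)/def2-SVP in the gas phase wherever nothing else is named, with each barrier counted from the reactant at its lowest located minimum.

The calculation finds a barrier of 31.3 kcal/mol in electronic energy above the reactant at its lowest located minimum at B3LYP-D3(BJ)/def2-SVP in the gas phase. For the ring and the chain as separate molecules, we write beside it a reaction energy in electronic energy between the separate, relaxed molecules of the two sides at B3LYP-D3(BJ)/def2-SVP in the gas phase that comes to -26.1 kcal/mol.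

In our next column the saddle point stands at a barrier of 39.8 kcal/mol in electronic energy above the reactant at its lowest located minimum at M06-2X/6-31G(d)//B3LYP-D3(BJ)/def2-SVP in the gas phase. Set against B3LYP-D3(BJ)/def2-SVP, M06-2X/6-31G(d)//B3LYP-D3(BJ)/def2-SVP raises the barrier, counted from the reactant at its lowest located minimum, by 8.5 kcal/mol, both in electronic energy in the gas phase. The ring and the chain are separated by a reaction energy in electronic energy between the separate, relaxed molecules of the two sides at M06-2X/6-31G(d)//B3LYP-D3(BJ)/def2-SVP in the gas phase that comes to -20.6 kcal/mol.

Next on the board we note down a barrier of 35.8 kcal/mol in electronic energy above the reactant at its lowest located minimum at ωB97X-D/def2-TZVP//B3LYP-D3(BJ)/def2-SVP in the gas phase. Set against B3LYP-D3(BJ)/def2-SVP, ωB97X-D/def2-TZVP//B3LYP-D3(BJ)/def2-SVP raises the barrier, counted from the reactant at its lowest located minimum, by 4.5 kcal/mol, both in electronic energy in the gas phase. The two sides of the step stand apart by a reaction energy in electronic energy between the separate, relaxed molecules of the two sides at ωB97X-D/def2-TZVP//B3LYP-D3(BJ)/def2-SVP in the gas phase that comes to -21.8 kcal/mol.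

One column remains, and its entry for the saddle point is a barrier of 35.5 kcal/mol in electronic energy above the reactant at its lowest located minimum at ωB97M-V/def2-TZVP//B3LYP-D3(BJ)/def2-SVP in the gas phase. Set against B3LYP-D3(BJ)/def2-SVP, ωB97M-V/def2-TZVP//B3LYP-D3(BJ)/def2-SVP raises the barrier, counted from the reactant at its lowest located minimum, by 4.3 kcal/mol, both in electronic energy in the gas phase. The last entry in our column is a reaction energy in electronic energy between the separate, relaxed molecules of the two sides at ωB97M-V/def2-TZVP//B3LYP-D3(BJ)/def2-SVP in the gas phase that comes to -21.1 kcal/mol.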